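We start where the forecaster starts, with the step as drawn on the board: `N#C[C:9](=[O:6])[CH2:5][B:2]1OCCCO1>>N#C[C:9]([O:6][B:2]1OCCCO1)=[CH2:5]`. As drawn, from left to right, this step is a 1,3-shift of boron from carbon to oxygen in an alpha-boryl ketone. The forecaster reasoned that the boron would have to pass from C5 to O6 through a closed cycle of B2, C5, C9 and O6.

Let us read the drawing slowly before we follow that thought any further. On the left, B2 is bound to C5 and to two ring oxygens. C5 is a methylene carbon joined to C9, and C9 carries the carbonyl oxygen O6 and the cyano group. On the right, B2 sits on O6, and a double bond joins C5 to C9. B2-O6 forms and B2-C5 breaks. C5-C9 rises to a double bond, and C9-O6 drops to a single bond.

Now we can take the barrier as the forecaster took it. The forecaster argued that the two ring oxygens would feed lone pairs into the empty boron orbital and blunt its pull on O6, which should raise the barrier. The forecaster reasoned that the cyano group on C9 would work the other way, mistakenly picturing it as carrying the negative charge that should gather on the carbon and oxygen framework, when a cyano group on the middle carbon of an enolate can stabilise that charge only inductively. It reasoned that the same group would also make O6 a weaker donor. The forecaster concluded that these effects would partly offset each other in the barrier.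

Next comes the geometry on the board. The forecaster judged that such a closed cycle would demand long partial bonds to boron. It expected B2-C5 to stretch from its starting value and B2-O6 to stay longer than in the product.

One question remains, the look of the transition state. The forecaster reasoned that a boron-oxygen bond would be stronger than a boron-carbon bond, and that the step should therefore run strongly downhill. The forecaster judged that such a step should have no late transition state, and that bond loosening and bond formation should be comparably advanced. The forecaster concluded that the transition state should be central.

Now for the calculation: here the level is ωB97M-V/def2-TZVP//B3LYP-D3(BJ)/def2-SVP in the gas phase, energies are told in electronic energy and a barrier is measured from the minimum at the reactant end of the path, save where something else is named. The path has a single stage. The step carries a -13.5 kcal/mol reaction energy between the minima at the two ends of the path, in electronic energy at ωB97M-V/def2-TZVP//B3LYP-D3(BJ)/def2-SVP in the gas phase. Between those ends stands a saddle point with a single imaginary frequency of 566i cm-1. We arrive at a barrier that comes to 32.0 kcal/mol above the minimum at the reactant end of the path, in electronic energy at ωB97M-V/def2-TZVP//B3LYP-D3(BJ)/def2-SVP in the gas phase. The blind forecast of 22.0 kcal/mol for the barrier in electronic energy above the minimum at the reactant end of the path at ωB97M-V/def2-TZVP//B3LYP-D3(BJ)/def2-SVP in the gas phase came out 10.0 kcal/mol too low.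

Let us go to the bond that is being lost. The optimised structure starts with a B2-C5 distance of 1.59 Å at the reactant end of the path, and the saddle point has a B2-C5 distance of 1.86 Å at the transition state. The forecast of 2.05 Å for B2-C5 came out 0.19 Å too long.

Over at oxygen, the path ends with a B2-O6 distance of 1.38 Å at the product end of the path, and the saddle point has a B2-O6 distance of 1.64 Å at the transition state. The forecast of 1.85 Å for B2-O6 came out 0.21 Å too long.

What does the motion across the saddle point look like? B2-O6 makes up 38% of the stretching of the two forming and breaking bonds in the imaginary mode, and B2-C5 makes up 62% of the stretching of the two forming and breaking bonds in the imaginary mode.

We can now ask about the electrons. Charges are IAO charges and bond orders are Wiberg bond orders in the IAO basis, at B3LYP-D3(BJ)/def2-SVP. Along the path we meet B2 with a charge of 0.49 e at the reactant end of the path and B2 with a charge of 0.54 e at the transition state. For the methylene carbon we write C5 with a charge of -0.45 e at the reactant end of the path and C5 with a charge of -0.46 e at the transition state. The oxygen shows O6 with a charge of -0.35 e at the reactant end of the path and O6 with a charge of -0.33 e at the transition state.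

How far have the bonds come? The two bonds to boron stand with B2-O6 with a bond order of 0.57 and B2-C5 with a bond order of 0.54. In the carbon and oxygen framework we read C5-C9 with a bond order of 1.26 and C9-O6 with a bond order of 1.43. B2-O6 has made 55% of its change in bond order, and B2-C5 has made 42% of its change in bond order. The two forming and breaking bonds have made 48% of their change in bond order on average. As to the look of the saddle point, the blind forecast that the transition state would be central holds: this is a central transition state.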